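`O=C1CC[N+:7](=[CH2:6])[N-:8]1.C/[CH:1]=[CH:4]/C>>C[C@H:1]1[CH2:6][N:7]2CCC(=O)[N:8]2[C@@H:4]1C`

`O=C1CC[N+:7](=[CH2:6])[N-:8]1.C/[CH:1]=[CH:4]/CO>>C[C@@H:1]1[CH2:6][N:7]2CCC(=O)[N:8]2[C@H:4]1CO`

Read from left to right, both reactions drawn here are of one class: each is a 1,3-dipolar cycloaddition of an azomethine imine to an alkene.

The methyl member and the hydroxymethyl member share their azomethine imine in full: a five-membered ring of three carbons and two adjacent nitrogens, N7 and N8, with a carbonyl group on the ring carbon bonded to N8. N7 carries the positive formal charge and a double bond to the exocyclic methylene carbon C6, and N8 carries the negative formal charge. The other reactant in each is a trans alkene with the double bond C1-C4 and a methyl group on C1. Two bonds form in both reactions: C6-C1 and N8-C4. C6-N7 drops to a single bond, and C1-C4 drops to a single bond; no bond breaks as drawn. The one group that is changed sits directly on C4, an atom of the new bond N8-C4: it is a methyl group in the methyl member and a hydroxymethyl group in the hydroxymethyl member. Each product is neutral and consists of two five-membered rings that share both nitrogen atoms; the carbonyl group stays in the original ring, and the two groups from the alkene stand on adjacent carbons of the new ring.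

The numbers compared are electronic energies in the gas phase; both levels use one set of geometries, optimised at B3LYP-D3(BJ)/def2-SVP; no lower barrier is named where the two lie within 1.0 kcal/mol; the zero of both barriers is the separated molecules.

At B3LYP/def2-SVP one finds a barrier of 16.4 kcal/mol for the methyl member and of 12.5 kcal/mol for the hydroxymethyl member; the gap is 3.9 kcal/mol, and the lower barrier is the hydroxymethyl member's.

The barriers at B3LYP-D3(BJ)/def2-SVP are 6.9 kcal/mol for the methyl member and 2.8 kcal/mol for the hydroxymethyl member: the two lie 4.1 kcal/mol apart, and the hydroxymethyl member has the lower barrier.

The barriers move by -9.5 kcal/mol for the methyl member and by -9.7 kcal/mol for the hydroxymethyl member between B3LYP/def2-SVP and B3LYP-D3(BJ)/def2-SVP; with its sign, as the hydroxymethyl member's barrier less the methyl member's, the gap reads -3.9 kcal/mol and then -4.1 kcal/mol: a move of 0.2 kcal/mol.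

Over 105 counted pairs, made of 134 reactions of this class, a barrier's move has a median size of 9.3 kcal/mol, a gap's move one of 0.8 kcal/mol, and eight of ten gaps move by no more than 1.3 kcal/mol; 74 of the pairs have a gap that is called at B3LYP/def2-SVP: at B3LYP-D3(BJ)/def2-SVP the order is kept in 65 of these, turned round in none and too close to call in 9; this pair is among those counted.

If a further pair of this class is in question, the gap at B3LYP-D3(BJ)/def2-SVP is estimated as the gap at B3LYP/def2-SVP, plus or minus 1.3 kcal/mol in eight cases of ten; a single barrier is another matter: its median move, 9.3 kcal/mol, is at least twice the gap's, 0.8 kcal/mol; these numbers are on the change of level alone, not on how true either level is.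

This pair's own move of the gap, 0.2 kcal/mol, lies within the 1.3 kcal/mol that covers eight cases of ten; and the order stands: the lower barrier is the hydroxymethyl member's at B3LYP/def2-SVP and at B3LYP-D3(BJ)/def2-SVP.

How often such an estimate holds was counted on some computed cases of the class; for further cases it may hold less often.

Where a member can go endo or exo, its exo transition state is the one taken; the endo paths are not compared here.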